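Let us start with what the forecaster had in front of it: the two structures, the bonds that change, the level, the medium and the question. No number from the calculation was in view. Partner A is `CO[CH:4]=[C:7]=O`, which bears C4 and C7, and partner B is `COC(=O)OC[CH:2]=[O:9]`, which bears C2 and O9.

Let us draw what those structures offer. In partner A, C4 bears the methoxy group and is double-bonded to C7, which also carries a double-bonded oxygen. In partner B, C2 is the aldehyde carbon, double-bonded to O9, and its other carbon neighbour is a methylene group leading to the carbonate. On the board, C4-C2 forms and C7-O9 forms. C4-C7 drops to a single bond, and so does C2-O9. The product as drawn holds a four-membered ring with one oxygen among its ring atoms.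

Now the forecaster's reading. The forecaster reasoned that C7 would be the electrophilic site and O9 the nucleophile. It reasoned that the methoxy group would make C4 the attacker of C2, but it mistook the cause: C4 is nucleophilic through donation from the ketene oxygen, not from the methoxy group. The forecaster pictured a tight contact between C7 and O9 and a long one between C4 and C2. The forecaster expected a moderately high barrier in the gas phase with no catalyst. It reasoned that the entropy lost in a bimolecular step would add to that barrier in free energy. It judged that both forming bonds would still stretch well beyond their product lengths at the saddle point. It concluded that the transition state would be central.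

Now we turn to the calculation. On the computed surface, the path runs in one stage. We take the carbon-carbon contact to begin with. The optimised saddle point has C4-C2 at 2.39 Å at the transition state. The forecast of 2.30 Å for C4-C2 came out 0.09 Å too short, which counts as a hit. Across the forming ring lies the other contact. The same structure shows C7-O9 at 1.90 Å. The forecast of 1.90 Å for C7-O9 came out exactly right, which counts as a hit. For comparison, the closed ring carries C4-C2 at 1.55 Å at the product end of the path and C7-O9 at 1.37 Å.

Now for the height of the pass. Barriers are counted from the separated molecules; unless something else is named they are given in free energy (low modes after Grimme, 1 atm), in the gas phase, at ωB97M-V/def2-TZVP//B3LYP-D3(BJ)/def2-SVP. Across the whole step the calculation has a -24.7 kcal/mol reaction energy in free energy (low modes after Grimme, 1 atm) between the separate, relaxed molecules of the two sides at ωB97M-V/def2-TZVP//B3LYP-D3(BJ)/def2-SVP in the gas phase. What does it cost to reach the saddle point? Reshaping the partners comes in here: the electronic distortion energy of partner B at B3LYP-D3(BJ)/def2-SVP in the gas phase, 6.2 kcal/mol, is smaller than that of partner A, 15.2 kcal/mol. Opposite those two costs stands an electronic interaction energy of -14.6 kcal/mol between the two distorted partners at the transition state at B3LYP-D3(BJ)/def2-SVP in the gas phase. The climb on that footing appears as a 6.7 kcal/mol barrier in electronic energy above the separated molecules at B3LYP-D3(BJ)/def2-SVP in the gas phase. On the geometries optimised at B3LYP-D3(BJ)/def2-SVP, the saddle point's and those of the minima on both sides, the barrier in free energy (low modes after Grimme, 1 atm) above the separated molecules in the gas phase comes to 22.3 kcal/mol at B3LYP-D3(BJ)/def2-SVP, 21.1 kcal/mol at B3LYP-D3(BJ)/6-31G(d), 29.9 kcal/mol at M06-2X/6-311+G(d,p), 27.5 kcal/mol at ωB97X-D/def2-SVP and 29.0 kcal/mol at ωB97M-V/def2-TZVP. The blind forecast of 30.0 kcal/mol for the barrier in free energy (low modes after Grimme, 1 atm) above the separated molecules at ωB97M-V/def2-TZVP//B3LYP-D3(BJ)/def2-SVP in the gas phase came out 1.0 kcal/mol too high, which counts as a hit.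

That leaves the look of the saddle point. By bond order is meant the Wiberg bond order in the IAO basis, by charge the IAO charge, at B3LYP-D3(BJ)/def2-SVP. Of the bonds being made, the structure has C4-C2 with a bond order of 0.22 at the transition state and C7-O9 with a bond order of 0.34. The two drawn double bonds stand at C4-C7 with a bond order of 1.37 and C2-O9 with a bond order of 1.47. Charge moves between the partners as well: partner A has given up 0.08 e of charge at the transition state, and partner B has taken up 0.08 e of charge at the transition state. Atom by atom, we set -0.18 e on C4 at the reactant end of the path beside -0.09 e on C4 at the transition state. On the oxygen side we set -0.37 e on O9 at the reactant end of the path beside -0.41 e on O9 at the transition state. On the scale from reactants to product, C4-C2 stands at 23% of its change in bond order, and C7-O9 stands at 32% of its change in bond order. The two forming bonds have made 28% of their change in bond order on average. The blind forecast that the transition state would be central does not hold: this is an early transition state.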